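We start with one pair of molecules on the board, `Fc1ccc([C:3]#[N+:4][CH2-:7])cc1` and `C/[CH:9]=[CH:2]\CC#N`, and two ways of joining them. In the first molecule a three-atom chain runs C3, N4, C7: C3 carries the fluorophenyl ring and a triple bond to N4, which bears the formal plus charge, and C7 is a methylene end with the formal minus charge. In the second molecule, C9 and C2 are joined by a double bond; C9 carries a methyl group and C2 a cyanomethyl group. The two chain ends have to meet the two alkene carbons, and there are two ways to pair them.

Path 1 is drawn as `Fc1ccc([C:3]#[N+:4][CH2-:7])cc1.C/[CH:9]=[CH:2]\CC#N>>C[C@H:9]1[C:3](c2ccc(F)cc2)=[N:4][CH2:7][C@H:2]1CC#N`. Here C3-C9 forms and C7-C2 forms. Path 2 is drawn as `Fc1ccc([C:3]#[N+:4][CH2-:7])cc1.C/[CH:9]=[CH:2]\CC#N>>C[C@@H:9]1[CH2:7][N:4]=[C:3](c2ccc(F)cc2)[C@@H:2]1CC#N`. Here C3-C2 forms and C7-C9 forms. Either way C9-C2 drops to a single bond. Each product as drawn holds a five-membered ring with a carbon-nitrogen double bond. What differs is where the groups land: in the product of path 1 the methyl-bearing carbon stands next to the carbon with the fluorophenyl ring, and in the product of path 2 the cyanomethyl-bearing carbon stands there.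

A word on our yardsticks: the charges are IAO charges and the bond orders are of Wiberg's kind, in the IAO basis, at B3LYP-D3(BJ)/def2-SVP. Three things are open. How far have the new bonds come at each transition state, and does one of a pair run ahead? How high is each barrier? And where the two transition states differ, on which atoms do we see it?

Path 1 now, and its two new bonds. C3-C9 stands at 27% of its change in bond order at the transition state of path 1, and C7-C2 stands at 24% of its change in bond order. Now path 2, with its own pair. C3-C2 stands at 23% of its change in bond order at the transition state of path 2, and C7-C9 stands at 25% of its change in bond order.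

For the heights, we fix the convention: unless something else is named, barriers are counted from the separated molecules and given in electronic energy, in the gas phase, at ωB97M-V/def2-TZVP//B3LYP-D3(BJ)/def2-SVP. Setting the two paths side by side, the barrier in electronic energy above the separated molecules at ωB97M-V/def2-TZVP//B3LYP-D3(BJ)/def2-SVP in the gas phase on path 1, 5.8 kcal/mol, and that on path 2, 5.7 kcal/mol, are about the same. Written as a gap, the barrier in electronic energy above the separated molecules at ωB97M-V/def2-TZVP//B3LYP-D3(BJ)/def2-SVP in the gas phase of path 2 and that of path 1 lie 0.1 kcal/mol apart, which counts as about the same. On the fork itself we write down one line: path 2 and path 1 lie too close to name a winner.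

Now we look inside the two transition states, one question at a time. Where on the path do they stand? The transition state is early in both paths. And within each pair of new bonds, at the transition state of path 1, C3-C9 and C7-C2 are about equally far along, and C7-C9 and C3-C2 are about equally far along at the transition state of path 2. For the two ends of the chain, the two paths are about the same in the charge on C3 and the charge on C7, all at the transition state.

What do C9 and C2 carry on each path? Path 1 has C9 with a charge of -0.13 e at the transition state of path 1 and C2 with a charge of -0.19 e. Path 2 has C2 with a charge of -0.16 e at the transition state of path 2 and C9 with a charge of -0.15 e.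

Now the two products. The reaction energy in electronic energy between the separate, relaxed molecules of the two sides at ωB97M-V/def2-TZVP//B3LYP-D3(BJ)/def2-SVP in the gas phase on path 1, -78.6 kcal/mol, is lower than that on path 2, -77.5 kcal/mol. Beside that first pair of barriers we write a second pair: the barrier in electronic energy above the separated molecules at B3LYP-D3(BJ)/def2-SVP in the gas phase on path 1, 2.3 kcal/mol, and that on path 2, 2.0 kcal/mol, are about the same.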